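In `[CH2:9]=[N+:4]=[N-:1].Clc1ccccc1C[C:2]#[CH:3]>>Clc1ccccc1C[C:2]1=[CH:3][N:1]=[N:4][CH2:9]1`, two bonds have to be made, C9-C2 and N1-C3, and none breaks as drawn. One partner is diazomethane, a chain of three heavy atoms. Its C9 bears two hydrogens and is double-bonded to N4, which carries a formal positive charge; N4 is double-bonded in turn to the terminal N1, which carries a formal negative charge. The other partner is an alkyne, with C2 triply bonded to C3. C3 bears one hydrogen. C2 bears a methylene group, and this methylene links the alkyne to a benzene ring; a chlorine atom sits on the ring carbon next to the one that holds the methylene. As the two new bonds close, C9-N4 drops to a single bond and C2-C3 drops to a double bond. The product has a new ring of five atoms, with the formal charges gone from N1 and N4: C2 bears C9 beside its methylene group, and C3 bears N1 beside its hydrogen.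

A card (a summary in numbers, counted over reactions of one class) of this reaction's class rests on 44 reactions that we have computed ourselves; each is, as drawn, a 1,3-dipolar cycloaddition of a diazo compound to an alkyne; they all pair a diazo compound with a terminal alkyne; of each the card counts the path that bonds the substituted carbon of the alkyne to the carbon end of the dipole. Measured from the separated molecules, every barrier here is an electronic energy at ωB97M-V/def2-TZVP//B3LYP-D3(BJ)/def2-SVP in the gas phase. The card's barriers: median 15.3 kcal/mol; eight in ten from 12.3 kcal/mol to 18.8 kcal/mol. The card checks itself: one member is left out and estimated by the median of the rest, and so each in turn; the mean miss is 2.6 kcal/mol, and for 55% of the members the estimate comes within two kcal/mol. The card's estimate for this reaction, made without it, comes to 15.0 kcal/mol. Computed for this reaction itself, the barrier is 17.5 kcal/mol. Of the card's barriers eight in ten fill a range, and this one lies inside it. Estimate and calculation lie 2.5 kcal/mol apart, the estimate too low; on the mean the card errs by 2.6 kcal/mol, so this miss is about as large. At the saddle point, in eight of ten of the card's reactions C9-C2 measures between 2.24 Å and 2.34 Å; the card's estimate is 2.27 Å, the calculated length 2.24 Å; in eight of ten of the card's reactions N1-C3 measures between 2.12 Å and 2.33 Å; the card's estimate is 2.30 Å, the calculated length 2.33 Å.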